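`COC(=O)[C:1]1(C(=O)OC)[CH2:2][N:4]1c1ccc(Br)cc1`

Let us start at the board with the molecule on the left. It has a three-membered ring with one nitrogen and two carbons. C1 carries two ester groups, each attached through its carbonyl carbon. C2 is a plain methylene with its two hydrogens. N4 carries a phenyl ring that has a bromine at the position opposite the nitrogen.

Here is the step as drawn: `COC(=O)[C:1]1(C(=O)OC)[CH2:2][N:4]1c1ccc(Br)cc1>>COC(=O)[C-:1](C(=O)OC)[N+:4](c1ccc(Br)cc1)=[CH2:2]`.

The step drawn here, read from left to right, is a ring opening of an aziridine to an azomethine ylide.

Reading across the arrow, C1-C2 breaks and N4-C2 rises to a double bond. On the right, the formal negative charge stands on C1, between the two ester groups, and the formal positive charge stands on N4.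

How high is the saddle point on the way there? How far does that one figure move when we change the kind of energy, the method or the surroundings?

We need a convention before any figure: the level is ωB97M-V/def2-TZVP//B3LYP-D3(BJ)/def2-SVP in the gas phase and the energies are given in electronic energy, unless something else is named; a barrier is counted from the reactant at its lowest located minimum. For this ring opening the calculation gives a barrier of 34.9 kcal/mol in electronic energy above the reactant at its lowest located minimum at ωB97M-V/def2-TZVP//B3LYP-D3(BJ)/def2-SVP in the gas phase.

Now we go through the kinds of energy, one at a time. Zero-point energy is the vibrational energy that a molecule keeps even in its lowest vibrational state. Adding that term brings us to a barrier of 33.3 kcal/mol in electronic energy with zero-point energy above the reactant at its lowest located minimum at ωB97M-V/def2-TZVP//B3LYP-D3(BJ)/def2-SVP in the gas phase. Enthalpy comes next, with a barrier of 33.3 kcal/mol in enthalpy above the reactant at its lowest located minimum at ωB97M-V/def2-TZVP//B3LYP-D3(BJ)/def2-SVP in the gas phase. Passing on to free energy, we write down a barrier of 33.1 kcal/mol in free energy (harmonic, 1 atm) above the reactant at its lowest located minimum at ωB97M-V/def2-TZVP//B3LYP-D3(BJ)/def2-SVP in the gas phase. The low modes get their own treatment in a barrier of 33.2 kcal/mol in free energy (low modes after Grimme, 1 atm) above the reactant at its lowest located minimum at ωB97M-V/def2-TZVP//B3LYP-D3(BJ)/def2-SVP in the gas phase. A new standard state brings us to a barrier of 33.1 kcal/mol in free energy (harmonic, 1 M) above the reactant at its lowest located minimum at ωB97M-V/def2-TZVP//B3LYP-D3(BJ)/def2-SVP in the gas phase. With both adjustments in place, we have a barrier of 33.2 kcal/mol in free energy (low modes after Grimme, 1 M) above the reactant at its lowest located minimum at ωB97M-V/def2-TZVP//B3LYP-D3(BJ)/def2-SVP in the gas phase.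

Next we keep the geometries and swap the method. Side by side, the barrier in electronic energy above the reactant at its lowest located minimum in the gas phase, always with the saddle point and the minima on both sides as optimised at B3LYP-D3(BJ)/def2-SVP, comes to 28.6 kcal/mol at B3LYP-D3(BJ)/def2-SVP, 29.3 kcal/mol at B3LYP/6-31G(d), 29.8 kcal/mol at B3LYP-D3(BJ)/6-31G(d), 34.2 kcal/mol at ωB97X-D/def2-SVP and 34.9 kcal/mol at ωB97M-V/def2-TZVP. We can take that row against its first entry, one shift at a time. To begin with, in electronic energy in the gas phase, the change from B3LYP-D3(BJ)/def2-SVP to B3LYP/6-31G(d)//B3LYP-D3(BJ)/def2-SVP moves the barrier, counted from the reactant at its lowest located minimum, by 0.7 kcal/mol, which counts as about the same. Next along the row, in electronic energy in the gas phase, the change from B3LYP-D3(BJ)/def2-SVP to B3LYP-D3(BJ)/6-31G(d)//B3LYP-D3(BJ)/def2-SVP raises the barrier, counted from the reactant at its lowest located minimum, by 1.2 kcal/mol. Then, in electronic energy in the gas phase, the change from B3LYP-D3(BJ)/def2-SVP to ωB97X-D/def2-SVP//B3LYP-D3(BJ)/def2-SVP raises the barrier, counted from the reactant at its lowest located minimum, by 5.7 kcal/mol.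

Last, we place a continuum around the molecule. Going from the gas phase to a conductor-like polarizable continuum model of toluene at B3LYP-D3(BJ)/def2-SVP, in electronic energy, lowers the barrier, counted from the reactant at its lowest located minimum, by 1.1 kcal/mol. Turning to the other treatment, going from the gas phase to the SMD (solvation model based on density) continuum model of toluene at B3LYP-D3(BJ)/def2-SVP, in electronic energy, moves the barrier, counted from the reactant at its lowest located minimum, by 0.5 kcal/mol, which counts as about the same. With a second medium, going from the gas phase to a conductor-like polarizable continuum model of acetonitrile at B3LYP-D3(BJ)/def2-SVP, in electronic energy, lowers the barrier, counted from the reactant at its lowest located minimum, by 2.1 kcal/mol. Its other treatment completes the set: going from the gas phase to the SMD (solvation model based on density) continuum model of acetonitrile at B3LYP-D3(BJ)/def2-SVP, in electronic energy, moves the barrier, counted from the reactant at its lowest located minimum, by 1.0 kcal/mol, which counts as about the same.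

Where does the step lead?

The opening carries a 6.9 kcal/mol reaction energy in electronic energy between the minima at the two ends of the path at B3LYP-D3(BJ)/def2-SVP in the gas phase.

It also carries a 13.9 kcal/mol reaction energy in electronic energy between the minima at the two ends of the path at ωB97M-V/def2-TZVP//B3LYP-D3(BJ)/def2-SVP in the gas phase.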